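The drawing comes first: `C1CC1/[C:6]([CH3:7])=[CH:1]/[CH:5]=[O:9]>>C1CC1[C:6](=[CH2:7])/[CH:1]=[CH:5]\[OH:9]`. The forecaster's first thought was that the hydrogen on C7 would have to cross the chain to O9 within the one molecule.

I read the atoms myself. C6 carries the cyclopropyl ring and the methyl carbon C7. C6 is double-bonded to C1, C1 is joined to C5, and C5 is the carbonyl carbon with O9. On the right, the former H7 is bonded to O9. H7-C7 breaks and H7-O9 forms. C7-C6 rises to a double bond. C6-C1 drops to a single bond. C1-C5 rises to a double bond. C5-O9 drops to a single bond. The cyclopropyl ring is drawn alike on both sides. I commit to that bookkeeping.

The step drawn here, read from left to right, is a [1,5] sigmatropic shift of hydrogen from a methyl group, cis to the carbonyl group, to the oxygen of an enone or enal, giving a dienol.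

Now the forecast, step by step. The forecaster reasoned that a weakly acidic methyl hydrogen would have to be pulled off with no base. It reasoned that the barrier should therefore be high. The forecaster thought the dienol would be less stable than the conjugated aldehyde. So the step should run uphill, and the transition state should resemble the product. The forecaster inferred that the saddle point would lie late. The forecaster expected both distances to be intermediate at the saddle. It reasoned that the carbon side would be the longer of the two, because it pictured a carbon-hydrogen bond as longer at equilibrium than an oxygen-hydrogen bond. It judged the oxygen-hydrogen bond to be the more formed one relative to its equilibrium length.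

I leave that reasoning there and turn to the numbers. I need a convention before any energy. Unless the sentence names something else, read every energy as electronic energy with zero-point energy at ωB97M-V/def2-TZVP on geometries from B3LYP-D3(BJ)/def2-SVP in the gas phase and every barrier as measured from the minimum at the reactant end of the path.

How high is the climb? Keeping the structures of the saddle point and of the minima on both sides as B3LYP-D3(BJ)/def2-SVP gave them, the barrier in electronic energy with zero-point energy above the minimum at the reactant end of the path in the gas phase is 24.6 kcal/mol at B3LYP-D3(BJ)/def2-SVP, 28.2 kcal/mol at B3LYP-D3(BJ)/6-31G(d), 29.3 kcal/mol at M06-2X/6-31G(d), 27.4 kcal/mol at ωB97X-D/6-311+G(d,p) and 26.9 kcal/mol at ωB97M-V/def2-TZVP. The blind forecast of 39.0 kcal/mol for the barrier in electronic energy with zero-point energy above the minimum at the reactant end of the path at ωB97M-V/def2-TZVP//B3LYP-D3(BJ)/def2-SVP in the gas phase was 12.1 kcal/mol too high.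

The step itself carries an 11.2 kcal/mol reaction energy at ωB97M-V/def2-TZVP//B3LYP-D3(BJ)/def2-SVP in the gas phase, in electronic energy with zero-point energy, between the minima at the two ends of the path.

What kind of point is the top? The optimised structure has a single imaginary frequency of 1739i cm-1. The path runs in one stage.

Now the two moving bonds, one at a time. I take the carbon side. The methyl group has an H7-C7 distance of 1.10 Å at the reactant end of the path. In the calculation, the transition state has an H7-C7 distance of 1.41 Å at the transition state. The forecast of 1.42 Å for H7-C7 was 0.01 Å too long, which counts as a hit.

Now the oxygen side. The product has an H7-O9 distance of 0.97 Å at the product end of the path. The transition state has an H7-O9 distance of 1.23 Å at the transition state. The forecast of 1.28 Å for H7-O9 was 0.05 Å too long, which counts as a hit.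

Next I want a measure of each bond's state. The bond orders are of Wiberg's kind, in the IAO basis and the charges are IAO charges, at B3LYP-D3(BJ)/def2-SVP. The two bonds to H7 stand at H7-C7 with a bond order of 0.42 at the transition state and H7-O9 with a bond order of 0.43. Along the chain I read C7-C6 with a bond order of 1.36 and C6-C1 with a bond order of 1.34. Toward the oxygen I read C1-C5 with a bond order of 1.43 and C5-O9 with a bond order of 1.42.

Charges come next, atom by atom. For the hydrogen I get a charge of 0.16 e on H7 at the reactant end of the path and then a charge of 0.27 e on H7 at the transition state. For the methyl carbon I get a charge of -0.40 e on C7 at the reactant end of the path and then a charge of -0.47 e on C7 at the transition state. For the oxygen I get a charge of -0.41 e on O9 at the reactant end of the path and then a charge of -0.42 e on O9 at the transition state.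

And the motion over the barrier? Of the stretching of the two forming and breaking bonds in the imaginary mode, H7-C7 makes up 47%. Of the stretching of the two forming and breaking bonds in the imaginary mode, H7-O9 makes up 53%.

Then how far have the two bonds come? H7-C7 has covered 56% of the way to its product bond order at the transition state. H7-O9 has covered 52% of the way to its product bond order. On average the two forming and breaking bonds stand at 54% of their change in bond order. At the transition state, H7-C7 and H7-O9 are about equally far along. The structure has a synchronicity of 0.96 at the transition state. The blind forecast that the transition state would be late does not hold: the saddle point is central.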